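The forecaster could see the structures and which bonds change. It could see no number from the calculation. I start from the same drawing.

`Clc1cc[n:1]cc1.Clc1ccc([C:2](=[O:6])[O:8][OH:7])cc1>>Clc1cc[n+:1]([O-:7])cc1.Clc1ccc([C:2]([OH:6])=[O:8])cc1`

The step drawn here, read from left to right, is an oxidation of a pyridine at nitrogen to its N-oxide by a peracid.

Partner A is `Clc1cc[n:1]cc1`, which bears N1, and partner B is `[O:6]=[C:2]([O:8][OH:7])c1ccc(Cl)cc1`, which bears C2, H7, O6, O7 and O8.

I read the drawing slowly. The ring of partner A holds N1. In partner B, H7 sits on O7. O7 is joined to O8, and O8 is joined to C2. C2 also carries O6 through a double bond. Each partner carries one chlorine on a six-membered ring.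

Now I ask what must change. N1-O7 forms and H7-O6 forms. O7-H7 breaks and O7-O8 breaks. C2-O6 drops to a single bond, and O8-C2 rises to a double bond. That settles the atoms. It settles nothing about energy or timing.

So what did the forecaster make of this? The forecaster reasoned that the chlorine on partner A would make N1 a weaker nucleophile and raise the barrier. The forecaster argued that the chlorine on partner B would make O7 more electrophilic and lower the barrier. The forecaster concluded that the two effects would partly cancel. The forecaster guessed a figure for the barrier above the complex of the two partners. The forecaster expected O7-O8 to be stretched at the transition state but still unbroken. It expected O7-H7 to be lengthened as H7 started its shift toward O6. The forecaster guessed that the transition state would be central.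

I turn to the calculation now. The bond orders are of Wiberg's kind, in the IAO basis and the charges are IAO charges, at B3LYP-D3(BJ)/def2-SVP.

I begin with O7-H7. The optimised structures have O7-H7 measuring 1.01 Å at the reactant end of the path and O7-H7 measuring 1.01 Å at the transition state. The forecast of 1.08 Å for O7-H7 was 0.07 Å too long, which counts as a hit.

Next I take O7-O8. The same path has O7-O8 measuring 1.42 Å at the reactant end of the path and O7-O8 measuring 1.88 Å at the transition state. The forecast of 1.90 Å for O7-O8 was 0.02 Å too long, which counts as a hit.

What about the two bonds that form? The saddle structure has N1-O7 measuring 1.82 Å and H7-O6 measuring 1.60 Å.

How far has each bond come? N1-O7 has covered 37% of the way to its product bond order. H7-O6 has covered 24% of the way to its product bond order. O7-H7 has covered 1% of the way to its product bond order. O7-O8 has covered 53% of the way to its product bond order. The four forming and breaking bonds have made 29% of their change in bond order on average. On the look of the transition state: the blind forecast that the transition state would be central does not hold: the transition state is early.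

I want the shape of the path as well. The path has a single stage, with a synchronicity of 0.62 at the transition state. Along the path O7-H7 lags behind O7-O8.

Around C2 I find O8-C2 with a bond order of 1.35 at the transition state and C2-O6 with a bond order of 1.52.

Then I follow the charge. Partner A has given up 0.43 e of charge at the transition state, and partner B has taken up 0.43 e of charge at the transition state. On the atom of partner A that attacks, I find -0.24 e on N1 at the reactant end of the path and -0.04 e on N1 at the transition state. O8 carries -0.18 e on O8 at the reactant end of the path and -0.39 e on O8 at the transition state.

Now the frontier orbitals. The gap from the HOMO of partner B to the LUMO of partner A at B3LYP-D3(BJ)/def2-SVP, 6.2 eV, is larger than the gap from the HOMO of partner A to the LUMO of partner B at B3LYP-D3(BJ)/def2-SVP, 5.2 eV.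

I still owe the energies. Energies are given in free energy (low modes after Grimme, 1 M) at ωB97M-V/def2-TZVP//B3LYP-D3(BJ)/def2-SVP in the gas phase and a barrier is counted from the complex of the two partners, unless something else is named.

Across the whole step the calculation has a reaction energy of -26.7 kcal/mol at ωB97M-V/def2-TZVP//B3LYP-D3(BJ)/def2-SVP in the gas phase, in free energy (low modes after Grimme, 1 M), between the minima at the two ends of the path.

What does the transition state cost each partner? The 1.3 kcal/mol of electronic energy to distort partner A, the 31.7 kcal/mol of electronic energy to distort partner B and the electronic interaction energy of -21.5 kcal/mol between them add up to the barrier of 11.5 kcal/mol in electronic energy above the separated molecules at B3LYP-D3(BJ)/def2-SVP in the gas phase.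

One height remains, and I state it plainly. It is a 29.3 kcal/mol barrier at ωB97M-V/def2-TZVP//B3LYP-D3(BJ)/def2-SVP in the gas phase, in free energy (low modes after Grimme, 1 M), above the complex of the two partners. The blind forecast of 21.0 kcal/mol for the barrier in free energy (low modes after Grimme, 1 M) above the complex of the two partners at ωB97M-V/def2-TZVP//B3LYP-D3(BJ)/def2-SVP in the gas phase was 8.3 kcal/mol too low.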